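`[NH:5]=[NH:8].C/[N:6]=[CH:9]/C1CC1`

Groups first. N6 carries a methyl group and C9 carries a cyclopropyl ring plus one hydrogen; in the other molecule N5 holds H5 and N8 holds H8, with nothing else on either nitrogen. The step as drawn: `[NH:5]=[NH:8].C/[N:6]=[CH:9]/C1CC1>>C[NH:6][CH2:9]C1CC1.[N:5]#[N:8]`. The step drawn here, read from left to right, is a transfer of two hydrogens from cis-diimide to an imine. Bonds to keep track of: H5-C9 and H8-N6 form, H5-N5 and N8-H8 break. N5-N8 is drawn double on the left and triple on the right, and C9-N6 is drawn double on the left and single on the right.

From the structures alone, one would expect both hydrogens to move in a cyclic arrangement, in a single stage through one saddle point. The forecaster reasoned that no intermediate was plausible, since a partly transferred radical or ion pair would be far less stable than that cyclic arrangement. The forecaster pictured N6 as the basic end of a polar imine and C9 as the electrophilic end. H8 should start toward N6 like a proton, and H5 should trail on its way to C9 like a hydride. The forecaster concluded that H8-N6 would change before N8-H8. The forecaster mistook diimide's unusually weak nitrogen-hydrogen bond for a strong one, and judged that breaking it while building a carbon-hydrogen bond would make the transition state central. The forecaster argued that the polar imine and the proton acceptor at N6 would lower the barrier somewhat against a transfer to an unpolarized alkene.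

Now the calculation. Unless something else is named, an energy here is an electronic energy at B3LYP-D3(BJ)/def2-SVP in the gas phase, and a barrier is counted from the complex of the two partners. By bond order is meant the Wiberg bond order in the IAO basis, by charge the IAO charge.

For H5 and H8, at 1% of the stretch of the path in which the bonds change the electronic energy at B3LYP-D3(BJ)/def2-SVP in the gas phase is 3.8 kcal/mol above the complex of the two partners, with H5-C9 at 2.05 Å (bond order 0.05), H8-N6 at 1.79 Å (0.11), H5-N5 at 1.07 Å (0.86), N8-H8 at 1.07 Å (0.81).

Where does the transition state lie, and how do H5 and H8 stand there? The transition state lies at 47% of the stretch of the path in which the bonds change. At 47% of the stretch of the path in which the bonds change the electronic energy at B3LYP-D3(BJ)/def2-SVP in the gas phase is 7.5 kcal/mol above the complex of the two partners, with H5-C9 at 1.65 Å (bond order 0.21), H8-N6 at 1.41 Å (0.32), H5-N5 at 1.16 Å (0.69), N8-H8 at 1.19 Å (0.59).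

For the climb to that saddle point, the calculation finds a barrier of 13.7 kcal/mol in electronic energy above the complex of the two partners at ωB97M-V/def2-TZVP//B3LYP-D3(BJ)/def2-SVP in the gas phase. On the path itself the figure is a barrier of 7.5 kcal/mol in electronic energy above the complex of the two partners at B3LYP-D3(BJ)/def2-SVP in the gas phase. The blind forecast of 22.0 kcal/mol for the barrier in electronic energy above the complex of the two partners at B3LYP-D3(BJ)/def2-SVP in the gas phase lies 14.5 kcal/mol over the calculated value.

On position, the blind forecast that the transition state would be central does not hold: the four forming and breaking bonds have made 27% of their change in bond order at the transition state, on average: by that measure (under 40% early, over 60% late) it is early; where it lies on the way, in per cent of the stretch, is another measure.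

For the two bonds at H8, H8-N6 reaches half of its change at 54% of the stretch of the path in which the bonds change, and N8-H8 reaches half of its change at 53% of that stretch. For the pair at H5, H5-C9 reaches half of its change at 60% of that stretch, and H5-N5 reaches half of its change at 60% of that stretch. As to the sequence, the blind forecast that H8-N6 would change before N8-H8 along the path stays open: the calculation does not settle it. The forecast that the path would run in one stage holds: the path has a single stage.

Beyond the saddle point, for H5 and H8, at 97% of the stretch of the path in which the bonds change the electronic energy at B3LYP-D3(BJ)/def2-SVP in the gas phase is 42.4 kcal/mol below the complex of the two partners, with H5-C9 at 1.11 Å (bond order 0.87), H8-N6 at 1.01 Å (0.87), H5-N5 at 1.85 Å (0.06), N8-H8 at 1.87 Å (0.05). At 97% of that stretch the path is not yet at its end: the energy there lies 15.1 kcal/mol above the minimum at the product end of the path. The calculation gives the step a reaction energy of -57.5 kcal/mol in electronic energy between the minima at the two ends of the path at B3LYP-D3(BJ)/def2-SVP in the gas phase.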